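A: In `CC[CH2:10][C:7]1([S@@:1](C)=[O:5])CCC1`, C7 is a carbon of a cyclobutane ring with no hydrogen on it. Besides its two ring neighbours it carries a propyl chain, attached through C10, and a sulfur, S1, which holds a methyl group and the oxygen O5.

B: Which hydrogens sit next to the carbon that bears the sulfur?

A: Those on three methylene carbons: C10 in the chain and the two ring carbons bonded to C7. The two paths here use C10 and one ring carbon.

B: Draw the chain path.

A: Path 1 is `CC[CH2:10][C:7]1([S@@:1](C)=[O:5])CCC1>>CC[CH:10]=[C:7]1CCC1.C[S:1][OH:5]`. O5 takes H10 from C10 and S1 leaves C7. H10-O5 forms, H10-C10 breaks and C7-S1 breaks in the same step, and C10-C7 rises to a double bond while S1-O5 drops to a single bond.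

B: And the ring path?

A: Path 2 is `CCC[C:7]1([S@@:1](C)=[O:5])CC[CH2:6]1>>CCC[C:7]1=[CH:6]CC1.C[S:1][OH:5]`. Here the hydrogen is H6 on C6, a ring methylene bonded to C7. H6-O5 forms, H6-C6 breaks and C7-S1 breaks in the same step, and C6-C7 rises to a double bond while S1-O5 drops to a single bond.

B: How do the two carbons that give up a hydrogen differ as drawn?

A: C10 lies outside the ring and carries an ethyl group and two hydrogens. C6 lies inside the ring and is bonded to a further ring methylene. O5, S1 and C7 react on both paths.

B: Each path, then, makes one bond and breaks two, and each gives `CSO`. The alkenes differ: `CCC=C1CCC1` has its double bond outside the four-membered ring, `CCCC1=CCC1` inside it. How far has each bond come at the transition state? Which path has the lower barrier, and by how much? And how do the two reaction energies compare? Take one path at a time.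

A: The saddle point of path 1 shows 1.32 Å for H10-O5 and 1.30 Å for H10-C10 and 2.53 Å for C7-S1 at the transition state of path 1. One convention for what comes next: by bond order is meant the Wiberg bond order in the IAO basis, at B3LYP-D3(BJ)/def2-SVP.

B: How far, then, have H10-O5 and H10-C10 come?

A: H10-O5 stands at 46% of its change in bond order at the transition state of path 1, and H10-C10 stands at 49% of its change in bond order.

B: Is one of the two further along?

A: H10-C10 and H10-O5 are about equally far along at the transition state of path 1.

B: Now the ring path, with the same questions.

A: Its saddle point has 1.28 Å for H6-O5 and 1.32 Å for H6-C6 and 2.56 Å for C7-S1 at the transition state of path 2. H6-O5 stands at 49% of its change in bond order, and H6-C6 stands at 51% of its change in bond order. H6-C6 and H6-O5 are about equally far along at the transition state of path 2.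

B: How high are the two barriers?

A: The terms for any energy here: unless something else is named, an energy here is an electronic energy at ωB97M-V/def2-TZVP on geometries from B3LYP-D3(BJ)/def2-SVP in the gas phase and a barrier is counted from the reactant at its lowest located minimum. Going from path 2 to path 1 lowers the barrier in electronic energy above the reactant at its lowest located minimum at ωB97M-V/def2-TZVP//B3LYP-D3(BJ)/def2-SVP in the gas phase by 1.1 kcal/mol, from 39.7 kcal/mol to 38.6 kcal/mol.

B: What does that comparison give between the two paths?

A: Path 1 is favoured over path 2, of the paths computed.

B: Where on the path do the two transition states stand?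

A: The transition state is central in both paths.

B: And the departure of the sulfur from C7?

A: The two paths are about the same in the C7-S1 distance and the share of its change in bond order that C7-S1 has made, all at the transition state.

B: The alkenes were the visible difference in the drawings. What do the reaction energies say?

A: The reaction energy in electronic energy between the separate, relaxed molecules of the two sides at ωB97M-V/def2-TZVP//B3LYP-D3(BJ)/def2-SVP in the gas phase on path 1, 21.3 kcal/mol, is lower than that on path 2, 23.0 kcal/mol.

B: One pair of barriers is left, from the method that supplied the geometries.

A: There, the barrier in electronic energy above the reactant at its lowest located minimum at B3LYP-D3(BJ)/def2-SVP in the gas phase on path 2, 26.8 kcal/mol, and that on path 1, 26.2 kcal/mol, are about the same.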